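The chloro member: `O=[C:4]=[CH:7]Cl.CC(C)(C)[CH:9]=[O:1]>>CC(C)(C)[C@H:9]1[C@H:7](Cl)[C:4](=O)[O:1]1`. The fluoro member: `O=[C:4]=[CH:7]F.CC(C)(C)[CH:9]=[O:1]>>CC(C)(C)[C@H:9]1[C@H:7](F)[C:4](=O)[O:1]1`. Taken from left to right as drawn, the one reaction is a [2+2] cycloaddition of a ketene with a carbonyl compound to a beta-lactone and so is the other.

Same in both reactions: the aldehyde partner, with its tert-butyl group on C9, and the four labelled atoms C4, C7, C9 and O1 that carry the bond changes. Left-hand side, each time: two separate molecules, that aldehyde and a ketene whose central carbon is C4, with C7 at its end. Right-hand side, each time: one molecule, a beta-lactone with a four-membered ring. Going round that ring, the atoms run O1, C4, C7, C9 and back to O1. Two bonds form, and they are the same pair in both members: C7-C9 and C4-O1. Neither is there on the left-hand side. C7-C4 drops to a single bond, and so does C9-O1; both are double bonds on the left-hand side. The one group that changes is the halogen: the chloro member has a chlorine atom, the fluoro member a fluorine atom. On the left-hand side it sits directly on C7, an atom whose bonds change. On the right-hand side it is still on C7, now a ring carbon bonded to C4 and C9.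

A difference of 1.0 kcal/mol or less is too close to call; above that, the lower reaction energy is the more negative or less positive one; the four reaction energies are electronic energies, computed for the gas phase; either member's reaction energy is a difference between the separate, relaxed molecules of the two sides: right-hand side less left-hand side; at neither level is a structure relaxed again: reactants and products stand as optimised at B3LYP-D3(BJ)/def2-SVP. Taken at B3LYP-D3(BJ)/def2-SVP, the reaction energy is -37.8 kcal/mol in the chloro member's case and -44.2 kcal/mol in the fluoro member's; the fluoro member's reaction energy is the lower of the two, by 6.4 kcal/mol. The chloro member's reaction energy at ωB97M-V/def2-TZVP amounts to -38.7 kcal/mol, the fluoro member's to -45.4 kcal/mol; the fluoro member's reaction energy is the lower of the two, by 6.7 kcal/mol. Run the fluoro member's reaction forwards and the chloro member's backwards, on paper: the energy of that exchange is the fluoro member's reaction energy less the chloro member's. The step from B3LYP-D3(BJ)/def2-SVP to ωB97M-V/def2-TZVP changes the reaction energy of the chloro member by -0.9 kcal/mol and that of the fluoro member by -1.2 kcal/mol; the difference reads -6.4 kcal/mol at B3LYP-D3(BJ)/def2-SVP and -6.7 kcal/mol at ωB97M-V/def2-TZVP and so changes by 0.3 kcal/mol. Within the class (461 counted pairs from 357 reactions), one reaction energy shifts by 0.8 kcal/mol and a pair's difference by 0.4 kcal/mol (median sizes); in eight pairs out of ten the difference changes by 0.9 kcal/mol at most; a lower member can be named at B3LYP-D3(BJ)/def2-SVP in 393 pairs: at ωB97M-V/def2-TZVP the same member is lower in 382, the other in none, and the call is too close in 11; this pair is part of that count. In the case of one more pair from this class, the difference at B3LYP-D3(BJ)/def2-SVP serves as the estimate at ωB97M-V/def2-TZVP, to within 0.9 kcal/mol eight times out of ten; of the 393 ranked pairs the ranking survives in 382; single reaction energies are shifted at least twice as much, 0.8 kcal/mol against 0.4 kcal/mol in the median; whether either level is right in itself, these counts do not say. For this pair the rule is off by 0.3 kcal/mol, a miss within the 0.9 kcal/mol that covers eight pairs in ten; the ranking is the same both times: the fluoro member lies lower at B3LYP-D3(BJ)/def2-SVP and at ωB97M-V/def2-TZVP.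

How often such an estimate holds was counted on some computed cases of the class; for further cases it may hold less often.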